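`CCO/[CH:2]=[CH:5]\[CH2:3][O:6][C:7]#[N:4]>>CCO[C@@H:2]([CH:5]=[CH2:3])[N:4]=[C:7]=[O:6]`

`C1CCC(/[CH:2]=[CH:5]\[CH2:3][O:6][C:7]#[N:4])C1>>C1CCC([C@@H:2]([N:4]=[C:7]=[O:6])[CH:5]=[CH2:3])C1`

As drawn, from left to right, either reaction is a [3,3]-sigmatropic rearrangement of an allylic cyanate or thiocyanate to an isocyanate or isothiocyanate.

The ethoxy member and the cyclopentyl member share one reacting skeleton: C2 is double-bonded to C5, C5 is joined to the methylene carbon C3, C3 carries the oxygen O6, and O6 is bound to the cyano carbon C7, which is triple-bonded to N4. Each reactant is an allylic cyanate. In both reactions N4-C2 forms and O6-C3 breaks. Along the chain, C5-C2 drops to a single bond, C3-C5 rises to a double bond and C7-O6 rises to a double bond, while N4-C7, drawn triple in the reactant, is drawn double in the product. The reacting atoms C2, C5, C3, O6, C7 and N4 form a ring of six atoms at the transition state. The one group that is changed is the substituent on C2, an atom that gains a bond. In the ethoxy member C2 bears an ethoxy group, attached through its oxygen; in the cyclopentyl member C2 bears a ring of five carbons, attached through one ring carbon. The products are allylic isocyanates: C2 is a stereocentre bearing a hydrogen, the changed group, the isocyanate nitrogen N4 and a vinyl group made of C5 and the terminal methylene C3.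

Both kinds of energy rest on the geometries computed at B3LYP-D3(BJ)/def2-SVP, and the harmonic frequencies are computed there too; the numbers compared are barriers at B3LYP-D3(BJ)/def2-SVP in the gas phase; which barrier is the lower is said only for gaps over 1.0 kcal/mol; the zero of both barriers is the reactant at its lowest located minimum; to get the zero-point-corrected energy, the harmonic vibrations' zero-point energy is added to the electronic energy.

For the ethoxy member the barrier in electronic energy is 9.8 kcal/mol, for the cyclopentyl member it is 15.0 kcal/mol; between the two lies a gap of 5.2 kcal/mol, the ethoxy member being the lower.

In the zero-point-corrected energy one finds a barrier of 8.8 kcal/mol for the ethoxy member and of 13.6 kcal/mol for the cyclopentyl member; the ethoxy member's is the lower by 4.8 kcal/mol.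

The ethoxy member's barrier moves by -1.0 kcal/mol from electronic energy to the zero-point-corrected energy, the cyclopentyl member's by -1.4 kcal/mol; the gap, the cyclopentyl member's barrier less the ethoxy member's, goes from +5.2 kcal/mol to +4.8 kcal/mol: a move of 0.4 kcal/mol.

Over 206 counted pairs, made of 148 reactions of this class, the median size of a barrier's move is 1.1 kcal/mol, that of a gap's move 0.2 kcal/mol; 0.3 kcal/mol or less is the move of eight gaps in ten; of the 141 pairs whose gap is called in electronic energy, the order in the zero-point-corrected energy is the same in 138, the reverse in none and too close to call in 3; the count takes in this pair too.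

Where a further pair of the class comes in, the gap in the zero-point-corrected energy is usually found within 0.3 kcal/mol of the gap in electronic energy; the barriers themselves move at least twice as far: 1.1 kcal/mol in the median against 0.2 kcal/mol; these numbers are on the change of the kind of energy alone, not on how true the harmonic treatment is.

Worked on this pair: a move of 0.4 kcal/mol, beyond the allowance of 0.3 kcal/mol; the ethoxy member has the lower barrier in electronic energy and in the zero-point-corrected energy alike: the order holds.

How often such an estimate holds was counted on some computed cases of the class; for further cases it may hold less often.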